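`[CH:8]#[N+:9][CH2-:3].COC(=O)CC[C:1]#[CH:2]>>COC(=O)CC[C:1]1=[CH:2][CH2:3][N:9]=[CH:8]1`

`[CH:8]#[N+:9][CH2-:3].FC(F)C[C:1]#[CH:2]>>FC(F)C[C:1]1=[CH:2][CH2:3][N:9]=[CH:8]1`

The pair shown is made of two reactions of a single class: from left to right as drawn, a 1,3-dipolar cycloaddition of a nitrile ylide to an alkyne each time.

The (methoxycarbonyl)methyl member and the difluoromethyl member have the same nitrile ylide on the left-hand side, its heavy atoms running C8, N9, C3, with formal charges on N9 and C3. The second molecule on that side is, in each member, a terminal alkyne with its triple bond between C1 and C2. The right-hand side of each reaction is one uncharged molecule holding a five-membered ring of C1, C2, C3, N9 and C8. For both members, the right-hand side has two new bonds, C8-C1 and C3-C2. No connection between two atoms is gone. C1-C2, a triple bond on the left, is a double bond in the ring, and the carbon-nitrogen triple bond of the ylide appears there as a double bond too. The one changed group is the (methoxycarbonyl)methyl group in the first member and the difluoromethyl group in the second. On each side of each reaction, that group is attached to a methylene carbon that is itself bonded to C1. It therefore sits one carbon away from C1, not on a reacting atom but on an atom directly bonded to one.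

The same structures, optimised at B3LYP-D3(BJ)/def2-SVP, are used for both kinds of energy, and the harmonic frequencies come from that level; both reaction energies are defined alike: the difference between the separate, relaxed molecules of the two sides, with the left-hand side subtracted; two reaction energies within 1.0 kcal/mol of each other are too close to call; otherwise the more negative one is named as the lower; what is compared throughout is the reaction energy at B3LYP-D3(BJ)/def2-SVP in the gas phase; zero-point correction means adding, for each molecule, the energy that its harmonic vibrations keep at absolute zero.

The (methoxycarbonyl)methyl member has a reaction energy of -92.6 kcal/mol in electronic energy, the difluoromethyl member one of -93.4 kcal/mol; neither is named as the lower, since 0.8 kcal/mol is too close to call.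

The (methoxycarbonyl)methyl member's reaction energy in the zero-point-corrected energy amounts to -86.0 kcal/mol, the difluoromethyl member's to -87.1 kcal/mol: the difluoromethyl member is lower in reaction energy by 1.1 kcal/mol.

Run the difluoromethyl member's reaction forwards and the (methoxycarbonyl)methyl member's backwards, on paper: the energy of that exchange is the difluoromethyl member's reaction energy less the (methoxycarbonyl)methyl member's.

From electronic energy to the zero-point-corrected energy, +6.6 kcal/mol is the shift of the (methoxycarbonyl)methyl member's reaction energy and +6.3 kcal/mol that of the difluoromethyl member's; the difference between the two changes by 0.3 kcal/mol, from -0.8 kcal/mol to -1.1 kcal/mol.

From 187 reactions of this class 175 pairs were formed and counted: this change of the kind of energy shifts a reaction energy by 5.7 kcal/mol and the difference within a pair by 0.1 kcal/mol, median sizes; in eight pairs out of ten the difference changes by at most 0.7 kcal/mol; 99 pairs can be ranked in electronic energy, and in the zero-point-corrected energy the ranking is unchanged in 93, reversed in none and lost, as too close, in 6; this pair was itself counted.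

On a further pair from this class, take the difference as it stands in electronic energy and use that value in the zero-point-corrected energy: eight pairs out of ten stay within 0.7 kcal/mol; the lower member stays the lower in 93 of 99 pairs that can be ranked; one reaction energy alone shifts by 5.7 kcal/mol in the median, at least double the 0.1 kcal/mol of a difference; the counts compare one setting with the other and give no verdict on the harmonic treatment.

This pair: a change of 0.3 kcal/mol in the difference, within the 0.7 kcal/mol that covers eight pairs in ten; in electronic energy no lower member can be named, while in the zero-point-corrected energy the difluoromethyl member lies lower.

How often such an estimate holds was counted on some computed cases of the class; for further cases it may hold less often.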